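Start with what the drawings show. The three-atom partner `[CH:2]#[N+:7][NH-:9]` runs from C2, which carries one hydrogen, through N7 to N9, which also carries one hydrogen. In the alkene `CC(C)(C)/[CH:5]=[CH:4]/[N+](=O)[O-]` the nitro group sits on C4 and the tert-butyl group on C5. The product `CC(C)(C)[C@@H:5]1[NH:9][N:7]=[CH:2][C@H:4]1[N+](=O)[O-]` is a five-membered ring. C2-C4 forms and N9-C5 forms, so the carbon end of the three-atom partner goes to the nitro-bearing carbon and the nitrogen end goes to the carbon with the tert-butyl group.

From the structures alone, the forecaster reasoned that the three-atom partner should push electrons toward an alkene made receptive by its nitro group. It thought that C2 would pair best with C5, so this orientation should cost something extra. The forecaster expected the small nitrogen end to meet scant trouble from the tert-butyl group. On the energy released, the forecaster argued that a high-energy partner and one pi bond would be traded for two new single bonds in a relaxed ring, with the two substituents expected to stay out of each other's way.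

Now the figures, with the convention stated once: energies are given in electronic energy at ωB97M-V/def2-TZVP//B3LYP-D3(BJ)/def2-SVP in the gas phase, unless something else is named, and a barrier is counted from the separated molecules. For this saddle point the calculation finds a 3.3 kcal/mol barrier in electronic energy above the separated molecules at ωB97M-V/def2-TZVP//B3LYP-D3(BJ)/def2-SVP in the gas phase. Concerning the height of the climb, the blind forecast of 11.0 kcal/mol for the barrier in electronic energy above the separated molecules at ωB97M-V/def2-TZVP//B3LYP-D3(BJ)/def2-SVP in the gas phase was 7.7 kcal/mol too high. The whole step comes with a reaction energy of -67.8 kcal/mol in electronic energy between the separate, relaxed molecules of the two sides at ωB97M-V/def2-TZVP//B3LYP-D3(BJ)/def2-SVP in the gas phase. The blind forecast of -58.0 kcal/mol for the reaction energy in electronic energy between the separate, relaxed molecules of the two sides at ωB97M-V/def2-TZVP//B3LYP-D3(BJ)/def2-SVP in the gas phase was 9.8 kcal/mol too high.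

The two partners can also associate ahead of the saddle point, and that gives another place to count from. Taken from there, the same saddle point shows a 10.1 kcal/mol barrier in electronic energy above the complex of the two partners at ωB97M-V/def2-TZVP//B3LYP-D3(BJ)/def2-SVP in the gas phase.

Next, the method applied to fixed structures: keeping the structures of the saddle point and of the minima on both sides as B3LYP-D3(BJ)/def2-SVP gave them, the barrier in electronic energy above the separated molecules in the gas phase is 0.1 kcal/mol at B3LYP-D3(BJ)/def2-SVP, 7.5 kcal/mol at B3LYP/6-31G(d), -0.4 kcal/mol at B3LYP-D3(BJ)/6-31G(d), 3.4 kcal/mol at ωB97X-D/6-311+G(d,p) and 3.3 kcal/mol at ωB97M-V/def2-TZVP.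

The surroundings come at the end. Going from the gas phase to the SMD (solvation model based on density) continuum model of acetonitrile at B3LYP-D3(BJ)/def2-SVP, in electronic energy, raises the barrier, counted from the separated molecules, by 1.3 kcal/mol. Going from the gas phase to the SMD (solvation model based on density) continuum model of toluene at B3LYP-D3(BJ)/def2-SVP, in electronic energy, moves the barrier, counted from the separated molecules, by 0.4 kcal/mol, which counts as about the same.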